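A student asks: what does one methyl group on the diazo carbon do to the barrier when a diazo compound adds across this alkyne?

Let us begin with the drawing. The hydrogen member runs as `[CH2:9]=[N+:7]=[N-:6].COC[C:3]#[C:8]C>>COC[C:3]1=[C:8](C)[N:6]=[N:7][CH2:9]1`. Its diazo compound is `[CH2:9]=[N+:7]=[N-:6]`, where the diazo carbon C9 carries two hydrogens. The methyl member starts from `C[CH:9]=[N+:7]=[N-:6]`, where one of those hydrogens is replaced by a methyl group. The alkyne `C[C:8]#[C:3]COC` is the same in both, with a methoxymethyl group on C3 and a methyl group on C8. Two bonds form, C9-C3 and N6-C8, and a five-membered ring closes. The triple bond C3-C8 ends as a double bond in that ring, and C9-N7 drops to a single bond. The group we changed therefore sits directly on an atom that gains a bond, and the partner in that bond, C3, carries the methoxymethyl group.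

Here is what a forecaster expected from the structures alone. The forecaster reasoned that the methyl would donate electrons into the dipole, and that this would lower the barrier somewhat. The forecaster thought that the methyl would come into contact with the methoxymethyl group as C9-C3 formed, and that bending C9 would add a further penalty. The forecaster concluded that these penalties would outweigh the electronic help, and that the hydrogen member would have the lower barrier. It guessed the size of that gap as well.

For the energies, unless something else is named, an energy here is an electronic energy at ωB97M-V/def2-TZVP on geometries from B3LYP-D3(BJ)/def2-SVP in the gas phase and a barrier is counted from the separated molecules. The blind forecast that the hydrogen member would have the lower barrier does not hold: the barrier in electronic energy above the separated molecules at ωB97M-V/def2-TZVP//B3LYP-D3(BJ)/def2-SVP in the gas phase for the hydrogen member, 16.4 kcal/mol, is higher than that for the methyl member, 13.4 kcal/mol. On the width of the gap, the blind forecast of 1.5 kcal/mol for the gap by which the hydrogen member would lie below the other, both barriers taken in electronic energy above the separated molecules at ωB97M-V/def2-TZVP//B3LYP-D3(BJ)/def2-SVP in the gas phase, came out 4.5 kcal/mol too large. Across the pair, the barrier in electronic energy above the separated molecules at ωB97M-V/def2-TZVP//B3LYP-D3(BJ)/def2-SVP in the gas phase of the methyl member lies 3.0 kcal/mol below that of the hydrogen member.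

Now let us look at each transition state, beginning with the bond at the atom we changed. Bond orders are Wiberg bond orders in the IAO basis and charges are IAO charges, at B3LYP-D3(BJ)/def2-SVP. For the two new bonds and the atoms at their ends, the two members are about the same in the C9-C3 distance, the N6-C8 distance, the charge on N6, the charge on C3 and the charge on C8, all at the transition state. At C9 itself, the charge on C9 at the transition state of the methyl member, -0.12 e, is more positive than that at the transition state of the hydrogen member, -0.28 e. As for the position along the path, the transition state is early in both members.

Where does each step end? Once the ring is closed, the reaction energy in electronic energy between the separate, relaxed molecules of the two sides at ωB97M-V/def2-TZVP//B3LYP-D3(BJ)/def2-SVP in the gas phase for the methyl member, -59.5 kcal/mol, is lower than that for the hydrogen member, -57.3 kcal/mol. Finally, here are the barriers once more, taken on the energies of the geometry calculation: the barrier in electronic energy above the separated molecules at B3LYP-D3(BJ)/def2-SVP in the gas phase for the hydrogen member, 12.6 kcal/mol, is higher than that for the methyl member, 9.7 kcal/mol.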